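In `C[C:4](Cl)=[C:7]=O.C1C[CH:3]=[CH:1]O1>>C[C@@:4]1(Cl)[C:7](=O)[C@H:3]2CCO[C@@H:1]12` four bonds are at stake: C4-C1 and C7-C3 form, while C4-C7 and C3-C1 each drop to a single bond. As drawn, from left to right, this step is a [2+2] cycloaddition of a ketene with an alkene to a cyclobutanone. The ketene `C[C:4](Cl)=[C:7]=O` has two cumulated double bonds running from C4 through C7 to the oxygen. C4 bears a methyl group and a chlorine atom, and C7 bears the oxygen and no other substituent, so neither atom of the reacting double bond carries a hydrogen. The alkene `[CH:3]1=[CH:1]OCC1` is a dihydrofuran, a five-membered ring of four carbons and one oxygen, with its one double bond between C3 and C1. Each of these two carbons bears one hydrogen. The ring oxygen is bonded directly to C1, and C3 is bonded to a methylene group; the ring's other two carbons are methylene groups, and no bond at them changes. The labels fix the pairing: C4, the carbon with the methyl group and the chlorine, is joined to C1, the carbon that bears the ring oxygen, and C7 is joined to C3. The product `C[C@@:4]1(Cl)[C:7](=O)[C@H:3]2CCO[C@H:1]21` has a new four-membered ring of C4, C7, C3 and C1, which shares the C3-C1 bond with the five-membered ring of the alkene. C7 is now the carbonyl carbon of that ring, and C4 carries its methyl group and chlorine as a fully substituted ring carbon. As drawn, C4, C3 and C1 are stereocentres. The geometries come from B3LYP-D3(BJ)/def2-SVP; the barriers, electronic energies in the gas phase, count from the complex of the two partners. At B3LYP-D3(BJ)/def2-SVP the saddle point lies 1.0 kcal/mol below the separated molecules and above the complex to which they first bind, 7.1 kcal/mol below them: the barriers here count from that complex. Keep basis-set superposition in mind: with a double-zeta basis, partners that sit close use each other's basis functions, so the complex and the saddle point both come out a few kcal/mol too low relative to the separated molecules. +2.9 kcal/mol: by so much this step's barrier moves from B3LYP-D3(BJ)/def2-SVP, 6.1 kcal/mol, to ωB97M-V/def2-TZVP, 9.0 kcal/mol. In its class, 94 steps computed alike, the same change comes to +3.8 kcal/mol in the median and to between +2.8 kcal/mol and +5.1 kcal/mol in eight of ten: this step lies inside that span. In eight of ten or more of these steps the class's median, added to the barrier at B3LYP-D3(BJ)/def2-SVP, gave the barrier at ωB97M-V/def2-TZVP to within 1.3 kcal/mol: on a next step of the class computed alike allow for that much. For this step the sum is 9.9 kcal/mol and the barrier at ωB97M-V/def2-TZVP 9.0 kcal/mol: 0.9 kcal/mol apart, within the allowance; taken as it is, the barrier at B3LYP-D3(BJ)/def2-SVP misses that at ωB97M-V/def2-TZVP by 2.9 kcal/mol; this step is itself among the 94 steps counted.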